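Let us begin with what the forecaster could see, and what it could not. It had the two structures on the board, the bonds that change, the level, the medium and the question. It had no number from the calculation. Here is the step as drawn: `COC(=O)c1ccc([C:5]2=[CH:7][C:3](=[O:1])[C:9](=[O:2])[N:4]2C)cc1>>COC(=O)c1ccc(/[C:5]([CH:7]=[C:3]=[O:1])=[N:4]\C)cc1.[C-:9]#[O+:2]`.

The step drawn here, read from left to right, is a loss of carbon monoxide from a pyrrole-2,3-dione to an imidoylketene.

Let us walk around the ring with a marker. It has five atoms: N4, C5, C7, C3 and C9. N4 carries a methyl group. C5 carries a para-substituted benzene ring with its methyl ester, and a double bond joins C5 to C7. C3 and C9 are neighbouring carbonyl carbons, with O1 on C3 and O2 on C9. Inside the ring C9 is bonded to N4 and to C3, and those are the two bonds drawn as breaking: N4-C9 and C9-C3. C9 leaves with O2 as carbon monoxide, and C9-O2 rises to a triple bond. What remains is an open chain: N4-C5 rises to a double bond, C7-C5 drops to a single bond, and C3-C7 rises to a double bond, with C3 still bonded to O1 at the ketene end. The drawing tells us nothing about the top of the path, and that is where the reasoning has to start.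

Now we follow the forecaster. The forecaster reasoned that two sigma bonds would be lost with only partial compensation from the forming pi bonds at the saddle point. From that balance the forecaster inferred a figure for the barrier. The forecaster judged N4-C9 an amide-type bond that should be strong. It expected that bond to be only moderately stretched at the saddle point. The forecaster pictured C9-C3 between two carbonyl carbons as weak and polarised. It expected that separation to be clearly beyond bonding at the saddle point. The forecaster expected partly formed ketene and imine pi systems beside partly broken bonds, and it expected a saddle point between the two ends of the path.

Now we turn to the calculation. It locates a transition state with a single imaginary frequency of 214i cm-1. Along the path the bonds change in one stage. We take the two breaking bonds one at a time. On the nitrogen side of C9 the calculation has N4-C9 measuring 1.40 Å at the reactant end of the path, and then N4-C9 measuring 2.08 Å at the transition state. The forecast of 1.65 Å for N4-C9 was 0.43 Å too short. On the carbon side we have C9-C3 measuring 1.57 Å at the reactant end of the path, and then C9-C3 measuring 2.29 Å at the transition state. The forecast of 2.05 Å for C9-C3 was 0.24 Å too short. We can also look at the motion across the top of the path. Of the stretching of the two breaking bonds in the imaginary mode, N4-C9 makes up 38%.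

Next come the electrons. Bond orders are Wiberg bond orders in the IAO basis and charges are IAO charges, at B3LYP-D3(BJ)/def2-SVP. C9, the atom on its way out, carries a charge of 0.37 e on C9 at the reactant end of the path and then a charge of 0.17 e on C9 at the transition state. Its ring neighbour C3 carries a charge of 0.30 e on C3 at the reactant end of the path and then a charge of 0.44 e on C3 at the transition state. Around the rest of the ring the computed structure has a bond order of 1.67 for N4-C5, a bond order of 1.51 for C3-C7 and a bond order of 1.15 for C7-C5. The two carbon-oxygen bonds stand at a bond order of 2.32 for C9-O2 and a bond order of 2.00 for C3-O1. The breaking bonds themselves stand at a bond order of 0.33 for N4-C9 and a bond order of 0.23 for C9-C3.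

How far have those two travelled? N4-C9 has covered 73% of the way to its product bond order, and C9-C3 has covered 73% of the way to its product bond order. The two breaking bonds have made 73% of their change in bond order on average. The blind forecast that the transition state would be central does not hold: the transition state is late.

That leaves the energy, which we have kept for the end of the board. What follows is electronic energy at ωB97M-V/def2-TZVP on geometries from B3LYP-D3(BJ)/def2-SVP in the gas phase wherever nothing else is named, with each barrier counted from the minimum at the reactant end of the path. For the step as a whole we have a reaction energy of 28.6 kcal/mol in electronic energy between the minima at the two ends of the path at ωB97M-V/def2-TZVP//B3LYP-D3(BJ)/def2-SVP in the gas phase. The climb to the transition state comes out as a 43.1 kcal/mol barrier in electronic energy above the minimum at the reactant end of the path at ωB97M-V/def2-TZVP//B3LYP-D3(BJ)/def2-SVP in the gas phase. The blind forecast of 35.0 kcal/mol for the barrier in electronic energy above the minimum at the reactant end of the path at ωB97M-V/def2-TZVP//B3LYP-D3(BJ)/def2-SVP in the gas phase was 8.1 kcal/mol too low.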